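A: Begin with what the forecaster could see: the structures, the bonds that change, the level, the medium and the question asked. It saw no number of the calculation. The step as drawn is `CC(C)O[C:7](/[CH:5]=[N:2]/C)=[N+:3]=[N-:4]>>CC(C)O[c:7]1[cH:5][n:2](C)[n:4][n:3]1`.

B: Read the left side for me.

A: C7 carries the isopropoxy group and the diazo unit, N3 and then N4, and it is joined to C5. C5 is double-bonded to N2, which bears a methyl group.

B: And what kind of step is this?

A: The step drawn here, read from left to right, is a ring closure of an alpha-diazoimine to a 1,2,3-triazole.

B: Which bond is new?

A: N2-N4 forms and closes the ring. The product as drawn has a five-membered ring. The methyl group stays on N2, the isopropoxy group on C7.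

B: How did the forecaster picture the closure?

A: The forecaster reasoned that the lone pair on N2 would attack N4 in a pericyclic closure of the five-atom chain. It reasoned that this lone pair would already be aimed at the diazo group. It expected that a rotation about C5-C7 would be all the chain needed.

B: What did that mean for the height of the climb?

A: The forecaster thought that the isopropoxy group should make N4 somewhat less electrophilic and raise the barrier slightly. It argued that the driving force of forming the ring should pull the other way, and it assumed that the preorganized chain would help as well.

B: And the transition state?

A: The forecaster judged that a strongly exothermic closure should have an early transition state. It expected N2-N4 to be still long there, with the ring clearly open and the diazo group only partly bent.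

B: Now the calculation. On what terms do we read it?

A: Here energies are given in electronic energy at ωB97X-D/def2-TZVP//B3LYP-D3(BJ)/def2-SVP in the gas phase, unless something else is named, and a barrier is counted from the reactant at its lowest located minimum. In the calculation, the path runs in one stage, and the saddle point carries a single imaginary frequency of 175i cm-1. The closure comes with a -35.0 kcal/mol reaction energy in electronic energy between the separate, relaxed molecules of the two sides at ωB97X-D/def2-TZVP//B3LYP-D3(BJ)/def2-SVP in the gas phase.

B: How high is the saddle point?

A: Keeping the structures of the saddle point and of the minima on both sides as B3LYP-D3(BJ)/def2-SVP gave them, the barrier in electronic energy above the reactant at its lowest located minimum in the gas phase is 6.6 kcal/mol at B3LYP-D3(BJ)/def2-SVP, 7.8 kcal/mol at PBE0-D3(BJ)/def2-TZVP, 8.6 kcal/mol at ωB97M-V/def2-TZVP, 7.6 kcal/mol at ωB97X-D/def2-SVP and 9.1 kcal/mol at ωB97X-D/def2-TZVP. The blind forecast of 14.0 kcal/mol for the barrier in electronic energy above the reactant at its lowest located minimum at ωB97X-D/def2-TZVP//B3LYP-D3(BJ)/def2-SVP in the gas phase lies 4.9 kcal/mol over the calculated value.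

B: What about the new bond?

A: The closed ring ends with an N2-N4 distance of 1.33 Å at the product end of the path. The saddle point has an N2-N4 distance of 2.37 Å at the transition state. The forecast of 2.10 Å for N2-N4 is 0.27 Å shorter than the calculated value.

B: What do the two atoms of that bond carry?

A: For these numbers, bond orders are Wiberg bond orders in the IAO basis and charges are IAO charges, at B3LYP-D3(BJ)/def2-SVP. N2 has a charge of -0.30 e on N2 at the reactant end of the path, then a charge of -0.28 e on N2 at the transition state. N4 has a charge of -0.09 e on N4 at the reactant end of the path, then a charge of -0.06 e on N4 at the transition state.

B: How far have the bonds come at the saddle point?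

A: The new bond shows an N2-N4 bond order of 0.28. Along the chain stand a C5-C7 bond order of 1.15, an N2-C5 bond order of 1.74 and an N3-N4 bond order of 2.20. N2-N4 stands at 16% of its change in bond order.

B: Where on the path does that put the saddle point?

A: The blind forecast that the transition state would be early holds: the saddle point is early.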